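`C[CH:1]=[C:5]=O.COC[CH:8]=[O:3]>>COC[C@H:8]1[C@@H:1](C)[C:5](=O)[O:3]1`

`O=[C:5]=[CH:1]F.COC[CH:8]=[O:3]>>COC[C@H:8]1[C@@H:1](F)[C:5](=O)[O:3]1`

One class holds both reactions shown: taken from left to right as drawn, either one is a [2+2] cycloaddition of a ketene with a carbonyl compound to a beta-lactone.

The methyl member and the fluoro member share one molecule on the left-hand side: an aldehyde in which C8 carries a double bond to O3 and a methoxymethyl group. The other molecule on that side is a ketene, with C1 double-bonded to C5. The right-hand side of each member is a single molecule with a four-membered lactone ring. In both members the new bonds are C1-C8 and C5-O3, so two bonds form. C1-C5 drops to a single bond, and C8-O3 drops to a single bond; no bond between labelled atoms is lost. The group that changes is the one on C1: a methyl group in the methyl member, a fluoro group in the fluoro member. On both sides it stands directly on C1, an atom whose bonds change.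

Gas phase and electronic energy are common to the four reaction energies; lower means further towards the negative; at 1.0 kcal/mol or less apart, two reaction energies are too close to call; either member's reaction energy is a difference between the separate, relaxed molecules of the two sides: right-hand side less left-hand side; reactants and products keep the structures optimised at B3LYP-D3(BJ)/def2-SVP, at whichever level their energy is computed. For the reaction energy at M06-2X/def2-TZVP the calculation returns -34.7 kcal/mol for the methyl member and -44.9 kcal/mol for the fluoro member; the two differ by 10.2 kcal/mol, with the fluoro member the lower. The reaction energies at ωB97M-V/def2-TZVP are -36.2 kcal/mol (the methyl member) and -46.0 kcal/mol (the fluoro member), so that the fluoro member lies 9.8 kcal/mol lower. Run the fluoro member's reaction forwards and the methyl member's backwards, on paper: the energy of that exchange is the fluoro member's reaction energy less the methyl member's. The methyl member's reaction energy shifts by -1.5 kcal/mol between M06-2X/def2-TZVP and ωB97M-V/def2-TZVP; the fluoro member's shifts by -1.1 kcal/mol; that takes the difference from -10.2 kcal/mol to -9.8 kcal/mol: a change of 0.4 kcal/mol. The count for this class covers 461 pairs built from 357 reactions: a pair's difference changes by a median of 0.3 kcal/mol, against 1.6 kcal/mol for a reaction energy alone, both as sizes; in eight pairs out of ten the change is 0.5 kcal/mol or less; ranking is possible at M06-2X/def2-TZVP for 388 pairs: at ωB97M-V/def2-TZVP the ranking comes out the same in 384, opposite in none, too close to call in 4; this pair was itself counted for the class. On a further pair from this class, estimate the difference at ωB97M-V/def2-TZVP by the one at M06-2X/def2-TZVP; eight times out of ten the two lie within 0.5 kcal/mol; the ranking is kept in 384 of 388 ranked pairs; a difference changes by 0.3 kcal/mol in the median, a reaction energy on its own shifts by 1.6 kcal/mol: at least twice as much; the accuracy of either level is not what these counts test. For this pair the rule is off by 0.4 kcal/mol, a miss within the 0.5 kcal/mol that covers eight pairs in ten; the fluoro member stays the lower member, at M06-2X/def2-TZVP and at ωB97M-V/def2-TZVP.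

How often such an estimate holds was counted on some computed cases of the class; for further cases it may hold less often.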